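Two bonds have to be made in `CC(C)(C)[CH:2]=[N+:3]=[N-:8].COC(=O)[C:1]#[C:4]C(F)(F)F>>COC(=O)[C:1]1=[C:4](C(F)(F)F)[N:8]=[N:3][C@@H:2]1C(C)(C)C`: C2-C1 and N8-C4. As drawn, from left to right, this step is a 1,3-dipolar cycloaddition of a diazo compound to an alkyne. On the left stands `CC(C)(C)[CH:2]=[N+:3]=[N-:8]`, a diazo compound whose C2 carries one hydrogen and a tert-butyl group and is joined by a double bond to N3; N3 bears a formal positive charge, and the terminal nitrogen N8 bears a formal negative charge. Its partner is `COC(=O)[C:1]#[C:4]C(F)(F)F`, an alkyne in which C1 and C4 share a triple bond, C1 carries a methyl ester group through the carbonyl carbon, and C4 carries a trifluoromethyl group. On the right stands one molecule, `COC(=O)[C:1]1=[C:4](C(F)(F)F)[N:8]=[N:3][C@@H:2]1C(C)(C)C`, a neutral ring of five atoms with the sequence C1, C4, N8, N3, C2. The new bond C2-C1 joins the diazo carbon to the alkyne carbon that bears the ester group, and the new bond N8-C4 joins the terminal nitrogen to the alkyne carbon that bears the trifluoromethyl group. No atom leaves either partner, and no connection between two atoms is lost. C2-N3 drops to a single bond. The triple bond C1-C4 of the alkyne appears as a double bond in the ring. Neither N3 nor N8 bears a formal charge on the product side. C2 there holds four different substituents, namely hydrogen, the tert-butyl group, N3 and C1, and the drawing gives it one configuration. By reaction energy is meant the difference between the separate, relaxed molecules of the two sides; all energies are electronic energies in the gas phase; one set of geometries, optimised at B3LYP-D3(BJ)/def2-SVP, serves both levels. This step's reaction energy is -61.3 kcal/mol at M06-2X/def2-TZVP and -66.5 kcal/mol at ωB97M-V/def2-TZVP; that is a shift of -5.2 kcal/mol. Among the 479 steps counted for this class, the shift has a median of -5.3 kcal/mol, eight of ten from -6.2 kcal/mol to -4.4 kcal/mol; this step is among those counted and lies inside that span. For a further step of this class, its reaction energy at M06-2X/def2-TZVP less 5.3 kcal/mol stands for the one at ωB97M-V/def2-TZVP; 0.9 kcal/mol is the margin, as far as that span reaches from the median; it is the shift's spread that the margin measures: how near either level comes to the true value is another matter. Worked on this step, -61.3 kcal/mol less 5.3 kcal/mol makes -66.6 kcal/mol, against -66.5 kcal/mol at ωB97M-V/def2-TZVP; the two values lie 0.1 kcal/mol apart, inside the margin.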